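Start with what sits where in `Cc1ccc([SiH2:3][C:1](C)=[O:6])cc1>>Cc1ccc([SiH2:3][O:6][C:1]C)cc1`. On the left, C1 is a carbonyl carbon: it carries a methyl group, a double bond to O6 and a single bond to Si3. Si3 bears two hydrogens and a para-tolyl ring, a benzene ring with a methyl group para to the silicon. O6 is terminal, bonded to C1 alone. The step drawn here, read from left to right, is a 1,2-shift of silicon from carbon to oxygen in an acylsilane.

Three atoms to keep track of: Si3, C1 and O6. In the reactant they make a chain with C1 in the middle, so silicon and oxygen are both attached to C1 and share no bond with each other. Neither side of the reaction carries a formal charge, and both sides have the same atoms, one molecule going to one molecule. Si3-C1 breaks. Si3-O6 forms. C1-O6 drops to a single bond. Si3 keeps its two hydrogens and its ring carbon neighbour, and C1 keeps its methyl group. No hydrogen changes its atom, and no bond in the tolyl ring or in either methyl group is touched.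

New on the right is the order of the chain: O6 now stands between Si3 and C1, joined to each by a single bond. Si3 has four bonds again, with O6 as the fourth. C1 bears the methyl group and O6 and nothing else, two bonds and no hydrogen, drawn as a neutral carbene carbon.

Both barriers are electronic energies in the gas phase, counted from the reactant at its lowest located minimum, on geometries from B3LYP-D3(BJ)/def2-SVP. 35.0 kcal/mol at B3LYP-D3(BJ)/def2-SVP, 31.4 kcal/mol at B3LYP-D3(BJ)/def2-TZVP: this step's barrier moves by -3.6 kcal/mol between the two. Over 41 steps of the class, computed alike, that change has a median of -3.6 kcal/mol; its middle eight tenths run from -3.9 kcal/mol to -3.2 kcal/mol: this step lies inside that span. For a next step of this class computed alike: add the class's median to the barrier at B3LYP-D3(BJ)/def2-SVP and allow for 0.4 kcal/mol: in eight of ten or more of these steps the sum lay that near the barrier at B3LYP-D3(BJ)/def2-TZVP. On this step itself 35.0 kcal/mol with the median added gives 31.4 kcal/mol, 0.0 kcal/mol from the 31.4 kcal/mol at B3LYP-D3(BJ)/def2-TZVP: within that allowance; with nothing added the two barriers lie 3.6 kcal/mol apart; this step is itself among the 41 steps counted.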